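`C[C:8]1=[C:7](c2ccccc2F)[CH2:4][O:2][S@:6](=O)[CH2:5]1`

Must C5-S6 and C4-O2 both break in `C[C:8]1=[C:7](c2ccccc2F)[CH2:4][O:2][S@:6](=O)[CH2:5]1>>C[C:8]([C:7](c1ccccc1F)=[CH2:4])=[CH2:5].O=[S:6]=[O:2]`, and which other bonds change there?

The step drawn here, read from left to right, is a retro-hetero-Diels-Alder loss of sulfur dioxide from a sultine to a diene. Both have to break, and no bond forms between atoms that were unbonded in the reactant. The reactant is a six-membered ring of S6, O2, C4, C7, C8 and C5. C7 and C8 share the one carbon-carbon double bond of that ring. C7 carries a phenyl group with fluorine at an ortho position, and C8 carries a methyl group. C4 and C5 are methylene carbons: C4 is attached to O2, and C5 is attached to S6. O2 is the ring oxygen, held by single bonds to C4 and S6. S6 bears a further oxygen outside the ring by a double bond, and it is a stereocentre as drawn.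

Breaking C5-S6 and C4-O2 opens the ring and gives two molecules. C5-C8 rises to a double bond, C7-C4 rises to a double bond, and C8-C7 drops to a single bond. What is new in the diene is this pair of double bonds joined through C8-C7, with C4 and C5 now terminal methylene carbons. O2-S6 rises to a double bond, and S6 leaves as sulfur dioxide, bearing two doubly bonded oxygens and no carbon. At the saddle point the reacting atoms form a ring of six atoms, and the shape of the transition state is exo.

The two barriers are taken from the reactant at its lowest located minimum; one level serves throughout, B3LYP-D3(BJ)/def2-SVP, for geometries and harmonic frequencies too; free energies are for an ideal gas at 1 atm, 298.15 K; in this class one molecule passes through the saddle point. From electronic to Gibbs free energy a barrier adds three changes: zero-point energy, thermal enthalpy, and entropy times minus the temperature. The electronic barrier of this step, 20.8 kcal/mol, becomes 18.9 kcal/mol in free energy: the correction amounts to -1.9 kcal/mol. By itself the entropy term is -0.2 kcal/mol: on one molecule's way to the saddle point, translation and nearly all rotation stay as they were. -1.9 kcal/mol is the median correction over 324 of the class's steps, and -2.3 kcal/mol to -1.2 kcal/mol holds four in five of them; the step told here lies inside that range. To estimate a further step of this class, take 1.9 kcal/mol off its electronic barrier and expect to be within 0.7 kcal/mol, as for at least four in five counted steps. Applied here the rule yields 18.9 kcal/mol, the calculation 18.9 kcal/mol; that leaves 0.0 kcal/mol, which is inside the margin.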